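Let us start with the bonds to make and break in `Br[C:4]([CH:2]=[CH2:9])=[CH2:5].CCC(=O)/[CH:1]=[CH:8]\C>>CCC(=O)[C@@H:1]1[CH2:5][C:4](Br)=[CH:2][CH2:9][C@@H:8]1C`. C9-C8 forms, and C5-C1 forms. Nothing breaks outright; what changes besides is the placing of the double bonds. C8-C1 drops to a single bond, C9-C2 drops to a single bond, and C4-C5 drops to a single bond. C2-C4 rises to a double bond.

Reading round the drawn product, we have a ring of six atoms running C1, C5, C4, C2, C9, C8. The bromine stays on C4, the propanoyl group stays on C1, and the methyl group stays on C8. As drawn, from left to right, this step is a Diels-Alder reaction. The diene is `C=CC(=C)Br`, and the dienophile is `C/[CH:8]=[CH:1]\C(=O)CC`. The saddle point we have in hand is exo, and it is s-cis at the carbonyl group on C1.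

So what do we write on the board for its height? One saddle point can carry several numbers, and each of them is correct once we say what it is. Which kind of energy do we quote, counted from where, and at which level? How far does the figure move when only the level changes?

We fix the convention now: the level is ωB97M-V/def2-TZVP//B3LYP-D3(BJ)/def2-SVP in the gas phase, the energies are given in electronic energy and a barrier is counted from the separated molecules, unless something else is named. For this saddle point we write down a barrier of 20.2 kcal/mol at ωB97M-V/def2-TZVP//B3LYP-D3(BJ)/def2-SVP in the gas phase, in electronic energy, above the separated molecules.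

Now we leave every structure where it stands and change only the level that evaluates the energy. Setting the values side by side, with the saddle point and the minima on both sides kept as optimised at B3LYP-D3(BJ)/def2-SVP, the barrier in electronic energy above the separated molecules in the gas phase comes to 14.6 kcal/mol at B3LYP-D3(BJ)/def2-SVP, 13.2 kcal/mol at PBE0-D3(BJ)/def2-SVP, 14.6 kcal/mol at PBE0-D3(BJ)/def2-TZVP, 18.6 kcal/mol at ωB97X-D/def2-SVP and 20.2 kcal/mol at ωB97M-V/def2-TZVP.

Next we take each level against the one that produced the geometries. Moving across the board, from B3LYP-D3(BJ)/def2-SVP to PBE0-D3(BJ)/def2-SVP//B3LYP-D3(BJ)/def2-SVP the barrier, counted from the separated molecules, falls by 1.4 kcal/mol; both barriers are in electronic energy in the gas phase. Staying with that functional, from B3LYP-D3(BJ)/def2-SVP to PBE0-D3(BJ)/def2-TZVP//B3LYP-D3(BJ)/def2-SVP the barrier, counted from the separated molecules, moves by 0.0 kcal/mol: the two values count as about the same; both barriers are in electronic energy in the gas phase. On the final line of our comparison, from B3LYP-D3(BJ)/def2-SVP to ωB97X-D/def2-SVP//B3LYP-D3(BJ)/def2-SVP the barrier, counted from the separated molecules, rises by 4.0 kcal/mol; both barriers are in electronic energy in the gas phase.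

Where does the step lead, once the new ring is closed? The step has a reaction energy of -39.2 kcal/mol at B3LYP-D3(BJ)/def2-SVP in the gas phase, in electronic energy, between the minima at the two ends of the path. The path ends with a reaction energy of -42.4 kcal/mol at ωB97M-V/def2-TZVP//B3LYP-D3(BJ)/def2-SVP in the gas phase, in electronic energy, between the minima at the two ends of the path.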